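Two bonds have to be made in `C[C:1]1=[N+:3]([O-:2])CCC1.C[C:7]#[C:8]c1ccco1>>C[C@@:1]12CCC[N:3]1[O:2][C:8](c1ccco1)=[C:7]2C`: C1-C7 and O2-C8. What has to give way for them? C1-N3 drops to a single bond, and C7-C8, the triple bond of the alkyne, drops to a double bond. Neither is broken outright. What else can be read from the drawing? C1 carries a methyl group and sits with N3 in a ring of five atoms; C7 carries a methyl group too, and C8 carries the furan ring. The step drawn here, read from left to right, is a 1,3-dipolar cycloaddition of a nitrone to an alkyne.

At the saddle point the reacting atoms C1, N3, O2, C8 and C7 form a ring of five atoms. That saddle point and the minima on both sides were optimised at B3LYP-D3(BJ)/def2-SVP, and each other level here is a single point on those geometries. A sceptic has to ask three things before going on. How high is the barrier at the level of the geometry? What energy separates the two sides? And what is the shift in the barrier at each other level?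

Unless the sentence names something else, read every energy as electronic energy at B3LYP-D3(BJ)/def2-SVP in the gas phase and every barrier as measured from the separated molecules. For the climb, the calculation has a barrier that comes to 12.4 kcal/mol in electronic energy above the separated molecules at B3LYP-D3(BJ)/def2-SVP in the gas phase. Between the two ends of the step stands a -44.1 kcal/mol reaction energy in electronic energy between the separate, relaxed molecules of the two sides at B3LYP-D3(BJ)/def2-SVP in the gas phase.

Now to the single points, starting with ωB97M-V/def2-TZVP. What is the barrier there? The answer is a barrier that comes to 16.4 kcal/mol in electronic energy above the separated molecules at ωB97M-V/def2-TZVP//B3LYP-D3(BJ)/def2-SVP in the gas phase. The two ends of the step come with a -46.2 kcal/mol reaction energy in electronic energy between the separate, relaxed molecules of the two sides at ωB97M-V/def2-TZVP//B3LYP-D3(BJ)/def2-SVP in the gas phase. From B3LYP-D3(BJ)/def2-SVP to ωB97M-V/def2-TZVP//B3LYP-D3(BJ)/def2-SVP the barrier, counted from the separated molecules, rises by 4.0 kcal/mol; both barriers are in electronic energy in the gas phase.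

What of a level that keeps this basis set under a different name for the functional part, ωB97X-D/def2-TZVP? Its single points yield a barrier that comes to 19.6 kcal/mol in electronic energy above the separated molecules at ωB97X-D/def2-TZVP//B3LYP-D3(BJ)/def2-SVP in the gas phase. For the ends of the step they yield a -42.2 kcal/mol reaction energy in electronic energy between the separate, relaxed molecules of the two sides at ωB97X-D/def2-TZVP//B3LYP-D3(BJ)/def2-SVP in the gas phase. From B3LYP-D3(BJ)/def2-SVP to ωB97X-D/def2-TZVP//B3LYP-D3(BJ)/def2-SVP the barrier, counted from the separated molecules, rises by 7.2 kcal/mol; both barriers are in electronic energy in the gas phase.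

And with that same functional on a different basis set, ωB97X-D/6-311+G(d,p)? This single point brings a barrier that comes to 17.8 kcal/mol in electronic energy above the separated molecules at ωB97X-D/6-311+G(d,p)//B3LYP-D3(BJ)/def2-SVP in the gas phase. Its figure for the ends of the step is a -43.5 kcal/mol reaction energy in electronic energy between the separate, relaxed molecules of the two sides at ωB97X-D/6-311+G(d,p)//B3LYP-D3(BJ)/def2-SVP in the gas phase. From B3LYP-D3(BJ)/def2-SVP to ωB97X-D/6-311+G(d,p)//B3LYP-D3(BJ)/def2-SVP the barrier, counted from the separated molecules, rises by 5.4 kcal/mol; both barriers are in electronic energy in the gas phase.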